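Student: People quote several numbers for the barrier of one step, so which number is the barrier here?

Tutor: Let us read the step from its structures: `n1(Cc2c(F)cccc2F)c(-c2c(F)cccc2F)nc2c1ccc[c:4]2[Cl:1].c1(cc[c:2]([O-:5])cc1)F>>c1(F)cccc(F)c1-c1nc2[c:4]([O:5][c:2]3ccc(F)cc3)cccc2n1Cc1c(cccc1F)F.[Cl-:1]`. In the substrate, C4 is a ring carbon that bears Cl1, and one ring neighbour of C4 is a fusion carbon carrying the ring nitrogen that has no substituent. Elsewhere in the substrate, the other ring nitrogen bears a benzyl group and the carbon between the two nitrogens bears a phenyl group, each with two ortho fluorines. In the 4-fluorophenoxide, O5 carries the formal negative charge and sits on C2, with a fluorine para to C2. Between the two sides of the arrow, the bond C4-O5 forms and the bond C4-Cl1 breaks. The change drawn is an attack of an anion on a halogen-bearing aromatic carbon.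

So what is open? How high is the saddle point of this step, in which kind of energy, and counted from which zero? To fix our terms, barriers count from the separated molecules, as gas-phase electronic energy, except where stated. The origin of geometries and energies is the neural network potential OrbMol v2. The saddle point of this step carries a barrier that comes to 14.4 kcal/mol above the isolated molecules, in electronic energy. The path was followed from a single starting conformer.

What becomes of that number in free energy? The treatment of low modes after Grimme gives each vibration an entropy between that of a harmonic oscillator and that of a free rotor, closer to the rotor the softer the vibration, while zero-point energy and enthalpy stay harmonic. In free energy, the same saddle point carries a barrier that comes to 28.2 kcal/mol above the separated molecules, in free energy (298 K and 1 atm, low modes treated after Grimme). In free energy, the barrier from the separate molecules is 13.8 kcal/mol above its value in electronic energy.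

Now the zero of the count. Two partners offer two zeros for one saddle point. The other zero gives a barrier that comes to 35.9 kcal/mol above the complex of both partners, in electronic energy. The electronic barrier is 21.5 kcal/mol higher from the complex of both partners than from the separate molecules. In free energy, the same zero gives a barrier that comes to 36.9 kcal/mol above the partners' complex, in free energy.

And where does the step lead? In the products, O5 is bonded to both C2 and C4, and Cl1 stands alone as chloride. This step has a reaction energy that comes to -13.6 kcal/mol from one end of the path to the other, the products staying together as one complex (a count from the complex of the reactants, not from the separate molecules), in electronic energy. The potential imitates ωB97M-V with def2-TZVPD. A correction fitted to DFT on like steps lowered the energy of the saddle point by three tenths of a kcal/mol.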